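Which bonds have to be made and which broken in `COc1ccccc1[S:9]C.C[C:1](=[O:8])[O:4][OH:2]>>COc1ccccc1[S@:9](C)=[O:2].C[C:1]([OH:8])=[O:4]`?

The step drawn here, read from left to right, is an oxidation of a sulfide or thiophene at sulfur by a peracid.

Two bonds form, S9-O2 and H2-O8, and two bonds break, O2-H2 and O2-O4. Two further bonds change their order as drawn: O4-C1 rises to a double bond, and C1-O8 drops to a single bond.

What does the sulfur bear at the start? The sulfide is `COc1ccccc1[S:9]C`. S9 carries two carbon groups, a methyl group and a benzene ring, and no oxygen. The ring also carries a methoxy group, on the ring carbon next to the one bonded to S9. S9 has no formal charge as drawn.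

What does the peracid bring? It is `C[C:1](=[O:8])[O:4][OH:2]`, with a chain of atoms running from O8 through C1 and O4 to O2, and H2 at the end of that chain. C1 carries a methyl group and is doubly bonded to O8. O4 links C1 to O2, and O2 carries H2. Every bond of the peracid that changes lies in this chain, and the bond from C1 to the methyl group stays as drawn.

Where do O2 and H2 end up? O2 leaves the peracid for S9, and H2 passes to O8 at the other end of the chain. The new sulfoxide `COc1ccccc1[S@:9](C)=[O:2]` has O2 doubly bonded to S9, and its sulfur is drawn with a defined configuration. The acid `C[C:1](=[O:4])[OH:8]` has O4 doubly bonded to C1, and O8 now bears the former H2.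

On geometries from B3LYP-D3(BJ)/def2-SVP throughout: electronic energies in the gas phase, with barriers from the separated molecules.

Between B3LYP/def2-SVP and B3LYP-D3(BJ)/def2-SVP this step's barrier moves by -5.6 kcal/mol: from 8.2 kcal/mol to 2.6 kcal/mol.

For that change the class's median is -3.8 kcal/mol over 56 steps computed alike; eight of ten lie between -5.6 kcal/mol and -3.2 kcal/mol; this step lies at the lower edge of that span.

For a next step of this class computed alike: add the class's median to the barrier at B3LYP/def2-SVP and allow for 1.8 kcal/mol: so near the sum came to the barrier at B3LYP-D3(BJ)/def2-SVP in eight of ten or more of these steps.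

Tried on this step: 4.4 kcal/mol expected, 2.6 kcal/mol found at B3LYP-D3(BJ)/def2-SVP: off by 1.8 kcal/mol, inside the allowance.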